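Start at the two bridgehead carbons of the reactant, `CS[C@@H]1[C@@H](C)[C@H:8]2[N:2]=[N:4][C@@H:5]1[CH:6]=[N:7]2`. C8 carries N2 and N7, and the carbon beside it bears the methyl group. C5 carries N4 and C6, and the carbon beside it bears the methylthio group. N2 and N4 are joined by a double bond, as are C6 and N7, so an azo bridge and an imine bridge span C5 and C8, and the two substituted carbons form the third bridge.

The step as drawn runs `CS[C@@H]1[C@@H](C)[C@H:8]2[N:2]=[N:4][C@@H:5]1[CH:6]=[N:7]2>>CS[C@@H]1[C@@H](C)[CH:8]=[N:7][CH:6]=[CH:5]1.[N:4]#[N:2]`. The step drawn here, read from left to right, is a retro-Diels-Alder loss of dinitrogen from the bicyclic adduct of an azine and an alkene. C5-N4 and N2-C8 break, and N4 and N2 leave as dinitrogen. C5-C6 and C8-N7 are double bonds in the drawn ring, and N7-C6 drops to a single bond.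

From the structures, the forecaster reasoned that the new nitrogen-nitrogen triple bond and the conjugated ring should release much energy. The forecaster expected the imine bridge to bring the barrier somewhat below that of a simple saturated bicyclic azo compound. The forecaster reasoned that loosening N2-C8 would put developing charge or radical character on C8, next to the lone pair of N7. It reasoned that a developing centre on C5 would be conjugated only through carbon. The forecaster expected N2-C8 to run ahead of C5-N4 in a single event with one transition state and no intermediate. The forecaster reasoned that the energy released should pull the transition state toward the reactant side, but it argued that the uneven stretching would need noticeable progress. The forecaster expected a central transition state.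

For how far a bond has changed, the bond orders are of Wiberg's kind, in the IAO basis. Where does the transition state lie? The transition state is reached at 26% of the stretch of the path in which the bonds change. The blind forecast that the transition state would be central does not hold: judged by how far the bond changes have come at the transition state, 37% on average (under 40% early, over 60% late), the transition state is early; the per cent of the stretch says where it lies on the way, which is another measure.

Do C5-N4 and N2-C8 change together or one after the other? C5-N4 reaches half of its change at 32% of the stretch of the path in which the bonds change, and N2-C8 reaches half of its change at 36% of that stretch. The blind forecast that N2-C8 would change before C5-N4 along the path stays open: the calculation does not settle it. As to the shape of the path, the forecast that the path would run in one stage holds: the path runs in one stage.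

Now for the height of the pass, where energies are given in electronic energy at B3LYP-D3(BJ)/def2-SVP in the gas phase and a barrier is counted from the minimum at the reactant end of the path, unless something else is named. The climb to the transition state costs a 9.8 kcal/mol barrier in electronic energy above the minimum at the reactant end of the path at ωB97M-V/def2-TZVP//B3LYP-D3(BJ)/def2-SVP in the gas phase. The path itself has a 6.5 kcal/mol barrier in electronic energy above the minimum at the reactant end of the path at B3LYP-D3(BJ)/def2-SVP in the gas phase. The blind forecast of 27.0 kcal/mol for the barrier in electronic energy above the minimum at the reactant end of the path at B3LYP-D3(BJ)/def2-SVP in the gas phase proved 20.5 kcal/mol too high.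

The bonds to watch from here on are C5-N4 and N2-C8. At 51% of the stretch of the path in which the bonds change, the electronic energy at B3LYP-D3(BJ)/def2-SVP in the gas phase is 1.9 kcal/mol below the minimum at the reactant end of the path, with C5-N4 at 2.12 Å (bond order 0.24), N2-C8 at 2.02 Å (0.28). Turning to C5 and C8 once more, at 100% of that stretch the energy is -22.8 kcal/mol, with C5-N4 at 2.54 Å (bond order 0.05), N2-C8 at 2.51 Å (0.05). The point at 100% of that stretch is not the path's end: its energy stands 10.5 kcal/mol above the minimum at the product end of the path. The calculation gives a -33.3 kcal/mol reaction energy in electronic energy between the minima at the two ends of the path at B3LYP-D3(BJ)/def2-SVP in the gas phase.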